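`C[N-:4][N+:3]#[C:2]C(F)(F)F.CC[C:1]#[CH:6]`

Two new bonds to make, C2-C6 and N4-C1, in this step: `C[N-:4][N+:3]#[C:2]C(F)(F)F.CC[C:1]#[CH:6]>>CC[c:1]1[n:4](C)[n:3][c:2](C(F)(F)F)[cH:6]1`. As drawn, from left to right, this step is a 1,3-dipolar cycloaddition of a nitrile imine to an alkyne. C2-N3 and C6-C1 are drawn as triple bonds on the left and as ring bonds on the right. In `C[N-:4][N+:3]#[C:2]C(F)(F)F` the trifluoromethyl group stands on C2, N3 sits in the middle of the three-atom chain, and N4 carries the methyl group and the formal negative charge. In `CC[C:1]#[CH:6]` the ethyl group stands on C1, and C6 is the terminal carbon with the hydrogen. Joining C2 to C6 and N4 to C1 closes the five-membered ring of `CC[c:1]1[cH:6][c:2](C(F)(F)F)[n:3][n:4]1C`, with C1 and its ethyl group bonded to N4, and C2 and its trifluoromethyl group bonded to N3. At the saddle point the reacting atoms form a ring of five atoms.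

The saddle point and the minima on both sides were optimised at B3LYP-D3(BJ)/def2-SVP in the gas phase. Every other level here is a single point on those geometries. What does going from the geometry's own level to each other one do to the barrier? How high is the barrier at each level? What is the reaction energy at each?

One convention for these notes: unless something else is named, an energy here is an electronic energy at B3LYP-D3(BJ)/def2-SVP in the gas phase, and a barrier is counted from the separated molecules.

I take the levels by their names, one functional after another, one basis set after another. Shifts first, barriers after.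

In the calculation, going from B3LYP-D3(BJ)/def2-SVP to B3LYP/6-31G(d)//B3LYP-D3(BJ)/def2-SVP, in electronic energy in the gas phase, raises the barrier, counted from the separated molecules, by 4.3 kcal/mol. What about the other level on that basis set? As computed, going from B3LYP-D3(BJ)/def2-SVP to B3LYP-D3(BJ)/6-31G(d)//B3LYP-D3(BJ)/def2-SVP, in electronic energy in the gas phase, lowers the barrier, counted from the separated molecules, by 1.2 kcal/mol. And the next level? By the calculation, going from B3LYP-D3(BJ)/def2-SVP to PBE0-D3(BJ)/def2-TZVP//B3LYP-D3(BJ)/def2-SVP, in electronic energy in the gas phase, raises the barrier, counted from the separated molecules, by 2.5 kcal/mol. Then the last pair of levels: what does the first of them do? On the computed numbers, going from B3LYP-D3(BJ)/def2-SVP to ωB97X-D/6-311+G(d,p)//B3LYP-D3(BJ)/def2-SVP, in electronic energy in the gas phase, raises the barrier, counted from the separated molecules, by 4.3 kcal/mol. And the last one? Here the calculation has it that going from B3LYP-D3(BJ)/def2-SVP to ωB97X-D/def2-TZVP//B3LYP-D3(BJ)/def2-SVP, in electronic energy in the gas phase, raises the barrier, counted from the separated molecules, by 6.0 kcal/mol.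

Now the barriers themselves, in the same order. Computed, on the geometries optimised at B3LYP-D3(BJ)/def2-SVP, the saddle point's and those of the minima on both sides, the barrier in electronic energy above the separated molecules in the gas phase comes to 3.5 kcal/mol at B3LYP-D3(BJ)/def2-SVP, 7.8 kcal/mol at B3LYP/6-31G(d), 2.3 kcal/mol at B3LYP-D3(BJ)/6-31G(d), 6.0 kcal/mol at PBE0-D3(BJ)/def2-TZVP, 7.8 kcal/mol at ωB97X-D/6-311+G(d,p) and 9.4 kcal/mol at ωB97X-D/def2-TZVP.

Now the reaction energies, in the same order again. The calculation comes out with a reaction energy of -117.1 kcal/mol in electronic energy between the separate, relaxed molecules of the two sides at B3LYP-D3(BJ)/def2-SVP in the gas phase. Next stands a reaction energy of -110.3 kcal/mol in electronic energy between the separate, relaxed molecules of the two sides at B3LYP/6-31G(d)//B3LYP-D3(BJ)/def2-SVP in the gas phase. After that comes a reaction energy of -117.0 kcal/mol in electronic energy between the separate, relaxed molecules of the two sides at B3LYP-D3(BJ)/6-31G(d)//B3LYP-D3(BJ)/def2-SVP in the gas phase. Then there is a reaction energy of -120.3 kcal/mol in electronic energy between the separate, relaxed molecules of the two sides at PBE0-D3(BJ)/def2-TZVP//B3LYP-D3(BJ)/def2-SVP in the gas phase. The fifth entry is a reaction energy of -119.4 kcal/mol in electronic energy between the separate, relaxed molecules of the two sides at ωB97X-D/6-311+G(d,p)//B3LYP-D3(BJ)/def2-SVP in the gas phase. Closing the set is a reaction energy of -117.6 kcal/mol in electronic energy between the separate, relaxed molecules of the two sides at ωB97X-D/def2-TZVP//B3LYP-D3(BJ)/def2-SVP in the gas phase.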